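At the reactant end of the path, before any bond has started to change, there is one molecule, `C1CC([C@H]2COOO2)C1`, and the whole step reads `C1CC([C@@H:8]2[O:6][O:4][O:5][CH2:1]2)C1>>[O+:5]([O-:4])=[CH2:1].C1CC([CH:8]=[O:6])C1`. As drawn, from left to right, this step is a cycloreversion of a primary ozonide to a carbonyl oxide and a carbonyl compound.

The reactant, written with its labels as `C1CC([C@@H:8]2[O:6][O:4][O:5][CH2:1]2)C1`, is a saturated five-membered ring of two carbons and three oxygens, and the three oxygens stand in an unbroken chain. Going round the ring from C8, the atoms are O6, O4, O5 and C1, and C1 is bonded back to C8. C1 is a methylene carbon: it carries two hydrogens and no other group. C8 carries one hydrogen and a cyclobutyl group, which is joined to it through one carbon of the four-membered ring. C8 is a stereocentre as drawn, and C1 is none. Each of the three oxygens is bonded to its two ring neighbours and to nothing else, and no atom of the reactant carries a formal charge.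

Two bonds of the ring break: the carbon-carbon bond C1-C8 and the oxygen-oxygen bond O4-O6. These two bonds share no atom. The second oxygen-oxygen link, between O4 and O5, stays in place, and no new bond joins atoms that were unbonded in the reactant. C1-O5 rises to a double bond. O6-C8 rises to a double bond. The ring thus comes apart into two molecules. One holds C1, O5 and O4: it is the carbonyl oxide `[O+:5]([O-:4])=[CH2:1]`, with a methylene end at C1, a positive formal charge on O5 and a negative formal charge on O4. The other holds C8 and O6: it is the aldehyde `C1CC([CH:8]=[O:6])C1`, in which C8 keeps its hydrogen and its cyclobutyl group and is a stereocentre no longer. The four carbons of the cyclobutyl group take part in none of the bond changes. What remains to ask of this step is how far C1-C8 and O4-O6 have come at the saddle point.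

Energies are electronic, at B3LYP-D3(BJ)/def2-SVP in the gas phase, counted from the minimum at the reactant end of the path; how far a bond has come means the share made of its change in Wiberg bond order between the path's two ends. 17.6 kcal/mol is the barrier, -6.1 kcal/mol the reaction energy. The saddle point has C1-C8 at 1.90 Å (bond order 0.50) and O4-O6 at 2.12 Å (bond order 0.34). At the saddle point the two breaking bonds have come 57% of their way on the mean; its class, 32 steps computed alike, has a median of 54%, with eight of ten from 53% to 58%: this step lies at the upper edge of that span. These steps split at their median reaction energy, -10.1 kcal/mol: the more downhill half has its saddle points at a median of 54%, the other half at 56%: in this class the bonds have come less far at the saddle points of the more downhill steps; this step is of the less downhill half. Beside two other classes computed alike, from the most downhill on, each with its median reaction energy and the median of how far the bonds have come at its saddle points: a Diels-Alder reaction with an alkyne as the dienophile, 78 steps: -54.9 kcal/mol, 29%; this step's class, 32 steps: -10.1 kcal/mol, 54%; a Cope rearrangement, 509 steps: -2.0 kcal/mol, 49%. Of every 100 steps of this step's class 0 have the bond in C1-C8's place further along at the saddle point, 91 the one in O4-O6's place, and in 9 the two are level or no call can be made; in this step O4-O6 is the further along.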